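Start with the two partners as drawn. The nitrile oxide `N#C[C:3]#[N+:5][O-:1]` carries a cyano group on C3, and its O1 bears the formal negative charge next to the positive N5. The alkene `C/[CH:8]=[CH:9]\Cl` has a methyl group on C8 and a chlorine on C9, both on the same side of the double bond. In the product `C[C@@H:8]1[O:1][N:5]=[C:3](C#N)[C@@H:9]1Cl` the bond C3-C9 forms and the bond O1-C8 forms, the bond C3-N5 drops to a double bond, and C9-C8 drops to a single bond. The drawn product holds a five-membered ring with methyl and chlorine on neighbouring carbons.

How high should the climb be? The forecaster reasoned that the cyano group would make the nitrile oxide a keen partner for the filled orbital of the alkene. It thought that methyl and chlorine would do little to help the alkene, so the cyano group should be the main accelerating feature. The forecaster expected the two substituents on one side of the alkene to add something to the barrier against a terminal alkene. For the energy of reaction, the forecaster argued that trading two pi bonds for two sigma bonds should release a great deal of energy, and it expected the new ring and the lost conjugation of the dipole to take some of that back.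

A word on conventions before any value: barriers are counted from the separated molecules; unless something else is named they are given in electronic energy, in the gas phase, at ωB97M-V/def2-TZVP//B3LYP-D3(BJ)/def2-SVP. For this saddle point the calculation finds a 14.9 kcal/mol barrier in electronic energy above the separated molecules at ωB97M-V/def2-TZVP//B3LYP-D3(BJ)/def2-SVP in the gas phase. The blind forecast of 13.0 kcal/mol for the barrier in electronic energy above the separated molecules at ωB97M-V/def2-TZVP//B3LYP-D3(BJ)/def2-SVP in the gas phase was 1.9 kcal/mol too low, which counts as a hit. Across the whole step it arrives at a -51.1 kcal/mol reaction energy in electronic energy between the separate, relaxed molecules of the two sides at ωB97M-V/def2-TZVP//B3LYP-D3(BJ)/def2-SVP in the gas phase. On that side of the ledger, the blind forecast of -48.0 kcal/mol for the reaction energy in electronic energy between the separate, relaxed molecules of the two sides at ωB97M-V/def2-TZVP//B3LYP-D3(BJ)/def2-SVP in the gas phase was 3.1 kcal/mol too high.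

That one barrier has other values on the same geometries: the barrier in electronic energy above the separated molecules in the gas phase, always with the saddle point and the minima on both sides as optimised at B3LYP-D3(BJ)/def2-SVP, comes to 11.4 kcal/mol at B3LYP-D3(BJ)/def2-SVP, 13.3 kcal/mol at B3LYP-D3(BJ)/def2-TZVP, 15.5 kcal/mol at ωB97X-D/def2-SVP, 17.7 kcal/mol at ωB97X-D/def2-TZVP and 14.9 kcal/mol at ωB97M-V/def2-TZVP. Against the geometry's own method, going from B3LYP-D3(BJ)/def2-SVP to B3LYP-D3(BJ)/def2-TZVP//B3LYP-D3(BJ)/def2-SVP, in electronic energy in the gas phase, raises the barrier, counted from the separated molecules, by 1.9 kcal/mol. Changing the functional alone, going from B3LYP-D3(BJ)/def2-SVP to ωB97X-D/def2-SVP//B3LYP-D3(BJ)/def2-SVP, in electronic energy in the gas phase, raises the barrier, counted from the separated molecules, by 4.1 kcal/mol. With both changed, going from B3LYP-D3(BJ)/def2-SVP to ωB97X-D/def2-TZVP//B3LYP-D3(BJ)/def2-SVP, in electronic energy in the gas phase, raises the barrier, counted from the separated molecules, by 6.3 kcal/mol.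

The surrounding medium comes next. For the polar solvent, going from the gas phase to the SMD (solvation model based on density) continuum model of acetonitrile at B3LYP-D3(BJ)/def2-SVP, in electronic energy, moves the barrier, counted from the separated molecules, by 0.3 kcal/mol, which counts as about the same. For the other solvent, going from the gas phase to the SMD (solvation model based on density) continuum model of toluene at B3LYP-D3(BJ)/def2-SVP, in electronic energy, moves the barrier, counted from the separated molecules, by 0.9 kcal/mol, which counts as about the same.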